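`COc1cccc(C[C:6]#[CH:2])c1.C[S:5][OH:1]`

Start with the bonds: C6-H1 forms, C2-S5 forms and O1-H1 breaks, and you can read that off the labels in `COc1cccc(C[C:6]#[CH:2])c1.C[S:5][OH:1]>>COc1cccc(C/[CH:6]=[CH:2]/[S@:5](C)=[O:1])c1`. Take the partners one at a time. In `[CH:2]#[C:6]Cc1cccc(OC)c1` the alkyne carbons are C6 and C2: C2 is the terminal carbon with its own hydrogen, and C6 carries the methylene group that ties the triple bond to the benzene ring with its methoxy group. In `C[S:5][OH:1]` the sulfur atom S5 carries a methyl group and O1, and O1 carries H1. Notice that the ring carries no label: the reacting atoms are C6, C2, S5, O1 and H1.

As drawn, from left to right, this step is a syn addition of a sulfenic acid to an alkyne over five centres, giving the vinyl sulfoxide.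

Now follow the labels across the arrow to `COc1cccc(C/[CH:6]=[CH:2]/[S@:5](C)=[O:1])c1`. The former H1 sits on C6 there, S5 sits on C2, and O1 stays on S5 as the oxygen of the sulfoxide, with S5-O1 going from a single to a double bond as drawn. C6 and C2 share a double bond in that structure, and C6 keeps its methylene group. The methyl group stays on S5 in the drawing, and the terminal hydrogen stays on C2. So one hydrogen and one sulfur arrive on the two alkyne carbons, and you now want to know how that goes along the path.

Two conventions for what comes next. Unless something else is named, an energy here is an electronic energy at B3LYP-D3(BJ)/def2-SVP in the gas phase and a barrier is counted from the complex of the two partners. Also, by bond order is meant the Wiberg bond order in the IAO basis.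

Where does the transition state lie? 43% of the stretch of the path in which the bonds change lies before the transition state. Judged by how far the bond changes have come, the transition state is early. Now keep your eye on H1 and S5. 43% into the stretch of the path in which the bonds change, the electronic energy at B3LYP-D3(BJ)/def2-SVP in the gas phase stands at 20.8 kcal/mol above the complex of the two partners; C6-H1 is 1.46 Å long (bond order 0.34), C2-S5 is 2.34 Å long (0.41), O1-H1 is 1.16 Å long (0.53).

How high is the climb? The calculation gives a barrier that comes to 20.8 kcal/mol above the complex of the two partners, in electronic energy at B3LYP-D3(BJ)/def2-SVP in the gas phase. Alongside it stands a barrier that comes to 23.6 kcal/mol above the complex of the two partners, in electronic energy at ωB97M-V/def2-TZVP//B3LYP-D3(BJ)/def2-SVP in the gas phase.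

Now take the two bonds at H1. Do O1-H1 and C6-H1 change one after the other, or in one movement? Along the path O1-H1 and C6-H1 change together. How do they stand at the transition state? O1-H1 and C6-H1 are about equally far along at the transition state. Where on the stretch does each reach its midpoint? C6-H1 reaches half of its change at 46% of the stretch of the path in which the bonds change, and O1-H1 reaches half of its change at 46% of that stretch. What of C2-S5, the bond at S5? C2-S5 reaches half of its change at 45% of that stretch. Along the path the bonds change in one stage.

Look once more at H1 and S5. 98% into the stretch of the path in which the bonds change, the electronic energy at B3LYP-D3(BJ)/def2-SVP in the gas phase stands at 7.3 kcal/mol below the complex of the two partners; C6-H1 is 1.10 Å long (bond order 0.86), C2-S5 is 1.88 Å long (0.83), O1-H1 is 1.87 Å long (0.06). From the point at 98% of that stretch the energy has 8.0 kcal/mol yet to fall to the minimum at the product end of the path. The step has a reaction energy that comes to -15.3 kcal/mol between the minima at the two ends of the path, in electronic energy at B3LYP-D3(BJ)/def2-SVP in the gas phase. The def2-SVP basis is too small for the bonds of oxidised sulfur. On the same geometries the more reliable ωB97M-V/def2-TZVP gives this step a reaction energy of -23.3 kcal/mol.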